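`C/[N:7]=[C:8](\c1ccc(C(F)(F)F)cc1)[O:2][C:5](C)=O`

Two bonds are at stake in this step, N7-C5 and O2-C5, and you can read both off the reaction as drawn: `C/[N:7]=[C:8](\c1ccc(C(F)(F)F)cc1)[O:2][C:5](C)=O>>C[N:7]([C:8](c1ccc(C(F)(F)F)cc1)=[O:2])[C:5](C)=O`. The step drawn here, read from left to right, is a Mumm rearrangement.

What do you have on the left? One open-chain molecule with a single ring, a benzene ring. N7 carries a methyl group and is double-bonded to C8. O2 links C8 to C5, and C5 is the carbonyl carbon of an acetyl group. The benzene ring hangs on C8 and has a trifluoromethyl group para to that point.

And on the right? Again one molecule, built from the same atoms, with no formal charge on either side. Here N7 is bonded to two carbonyl carbons, C5 and C8.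

How are N7 and C5 related on the left? Two atoms lie between them, C8 and O2. Which bond is new? N7-C5 forms, a single bond between the nitrogen and the acetyl carbon. Which bond is gone? O2-C5 breaks, and O2 is left bonded to C8 alone. Now look at C8, the carbon that holds both N7 and O2. C8-O2 rises to a double bond, and C8-N7 drops to a single bond.

Everything here is at B3LYP-D3(BJ)/def2-SVP in the gas phase, the geometries and harmonic frequencies too; the class is one in which one molecule becomes another; both reaction energies are differences between the reactant and the product, each at its lowest located minimum, product side less reactant side; each species counts as an ideal gas at 1 atm, 298.15 K. For this step the calculation gives a reaction energy of -18.4 kcal/mol in electronic energy and of -16.1 kcal/mol in free energy: its correction is +2.3 kcal/mol. By itself the entropy term is +1.6 kcal/mol: no molecule is gained or lost, so little free motion is traded for vibration or back; beside the entropy term stands +0.7 kcal/mol of zero-point energy and thermal enthalpy. Whatever the class, over 14,077 computed steps in which one molecule becomes another, the largest with 26 non-hydrogen atoms, the median correction is 0.0 kcal/mol, four in five from -1.7 kcal/mol to +2.8 kcal/mol; for any such step of a class not counted here the electronic reaction energy stands as the estimate; margin 2.8 kcal/mol. In this one class 147 steps are counted: median correction +1.7 kcal/mol, four fifths of them between +1.0 kcal/mol and +2.3 kcal/mol; this step lies at the upper end of that range. For a further step of the class: add 1.7 kcal/mol to its electronic reaction energy to obtain the one in free energy; margin 0.7 kcal/mol, that range's farthest reach from its median; it is the correction's spread that the margin measures: how accurate the reaction energy is at this level is another matter. On this step the coarser rule adds nothing: -18.4 kcal/mol against -16.1 kcal/mol computed, 2.3 kcal/mol apart, inside the coarser rule's margin of 2.8 kcal/mol. By the class's median, -18.4 kcal/mol plus 1.7 kcal/mol, the estimate for this step is -16.7 kcal/mol: a gap of 0.6 kcal/mol to the computed -16.1 kcal/mol, inside the class's margin of 0.7 kcal/mol; the nearer estimate is the class's.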